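The forecaster had the structures, the bonds that change, the level of theory, the medium and the question put to it, and it had no number of the calculation. It could read the drawing; it could see no energy, no length and no bond order. The step as drawn is `C[C:3](=O)[NH:6][C@@H:8](O)[CH:5](C)C>>[H]/[N:6]=[CH:8]\O.C[C:3](=O)[CH:5](C)C`.

In the reactant, C8 carries a hydroxyl group, the nitrogen N6 and the isopropyl carbon C5, while N6 also carries the acetyl carbon C3. On the product side, C3 is bonded to C5 in a ketone, and N6 and C8 remain joined in a small fragment that keeps the hydroxyl group on C8. C5-C3 forms, C8-C5 breaks, N6-C3 breaks, and C8-N6 rises to a double bond. The reacting atoms form a ring of four atoms at the transition state.

The forecaster pictured a single concerted shift of the acyl carbon from N6 to C5. It reasoned that this shift would be expensive, since the migrating carbon would have to stay partly bonded to both ends with poor overlap. It also reasoned that the acyl group would have to give up its amide character before the ketone offered anything in return. The forecaster judged that the hydroxyl group on C8 and the secondary carbon C5 would help somewhat, but it concluded that neither would be strong enough to make the step easy. The forecaster expected a barrier of the kind that forbidden-type four-centre rearrangements would have.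

For the geometry, the forecaster assumed that all three changing bonds would stand near the midpoint of their change. It reasoned that C8-C5 should reach the greater length of the two breaking bonds, since the amide bond N6-C3 should be shorter and stronger to begin with. The forecaster expected a transition state near the middle of the path, since the products should be neither strongly uphill nor downhill against the bond reorganisation.

The energies that come next rest on one convention: barriers are counted from the minimum at the reactant end of the path; unless something else is named they are given in electronic energy, in the gas phase, at ωB97M-V/def2-TZVP//B3LYP-D3(BJ)/def2-SVP. In the calculation, the step as a whole carries a 16.0 kcal/mol reaction energy in electronic energy between the minima at the two ends of the path at ωB97M-V/def2-TZVP//B3LYP-D3(BJ)/def2-SVP in the gas phase. For the climb to the saddle point the calculation gives a barrier in electronic energy above the minimum at the reactant end of the path at ωB97M-V/def2-TZVP//B3LYP-D3(BJ)/def2-SVP in the gas phase that comes to 95.4 kcal/mol. The blind forecast of 60.0 kcal/mol for the barrier in electronic energy above the minimum at the reactant end of the path at ωB97M-V/def2-TZVP//B3LYP-D3(BJ)/def2-SVP in the gas phase lies 35.4 kcal/mol under the calculated value.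

The saddle point itself is characterised by a single imaginary frequency of 673i cm-1. Its geometry can be taken one bond at a time, starting with the carbon-carbon bond that breaks. The optimised structures have C8-C5 at 1.54 Å at the reactant end of the path and C8-C5 at 2.43 Å at the transition state. The forecast of 2.10 Å for C8-C5 is 0.33 Å shorter than the calculated value.

The bond from the nitrogen to the acyl carbon comes next, with N6-C3 at 1.38 Å at the reactant end of the path and N6-C3 at 1.61 Å at the transition state. The forecast of 1.90 Å for N6-C3 is 0.29 Å longer than the calculated value.

For the bond that forms, the path has C5-C3 at 2.10 Å and C5-C3 at 1.52 Å at the product end of the path. C5-C3 at the transition state, 2.10 Å, is shorter than C8-C5, 2.43 Å.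

The bond orders rest on a convention of their own: charges are IAO charges and bond orders are Wiberg bond orders in the IAO basis, at B3LYP-D3(BJ)/def2-SVP. How far have the bonds come at the saddle point? The structure there carries a C5-C3 bond order of 0.44 at the transition state, a C8-C5 bond order of 0.20 and an N6-C3 bond order of 0.69. The link between the nitrogen and C8 shows a C8-N6 bond order of 1.33. The bond order of C8-C5 at the transition state, 0.20, is smaller than that of N6-C3, 0.69.

Expressed as progress, C8-C5 stands at 80% of its change in bond order at the transition state, and N6-C3 stands at 41% of its change in bond order. For the bond that forms, C5-C3 stands at 45% of its change in bond order. C8-C5 has gone further than the forecaster assumed when it put all three bonds near the midpoint of their change. Along the path N6-C3 lags behind C8-C5. The three forming and breaking bonds have made 55% of their change in bond order on average at the transition state. The blind forecast that the transition state would be central holds: the saddle point is central.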